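How far apart are the two barriers a paper can quote for this step, and what margin do I keep on a further step of its kind?

The ring of atoms in which the bonds change belongs to this reaction: `[H]/N=[C:1](\N)[CH2:7][CH:9]=[O:6].[OH2:2]>>[H]/N=[C:1](\N)[CH:9]([OH:6])[CH2:7][OH:2]`. A carbon-carbon bond forms, a carbon-oxygen bond forms, a hydrogen-oxygen bond forms, a carbon-carbon bond breaks, a hydrogen-oxygen bond breaks and a carbon-oxygen double bond becomes a single bond: this pattern the step shares with the other members of its class, steps that start from two molecules, all from a public data set, all recomputed at one level. The class takes in which changing bonds share an atom and leaves out all else in a structure; in size the members go up to 10 non-hydrogen atoms.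

Take the two molecules as drawn. One is an open chain of three carbons. C1 carries an imine nitrogen and an amino nitrogen; the imine nitrogen bears one hydrogen and the amino nitrogen two. C7 is a methylene carbon that links C1 to C9, and C9 is the aldehyde carbon, with one hydrogen and a double bond to O6. The other molecule is water, O2 with two hydrogens, of which H2 is the reacting one. Both molecules are neutral as drawn.

At the saddle point the reacting atoms form a ring of six atoms, in the order C1, C9, O6, H2, O2, C7. In the chain, C7-C1 breaks and C9-C1 forms, which places C1 on the aldehyde carbon. At the water molecule, O2-H2 breaks, O6-H2 forms and C7-O2 forms, which places O2 on the methylene carbon and the former H2 on O6. C9-O6 drops to a single bond. In the product `[H]/N=[C:1](\N)[CH:9]([OH:6])[CH2:7][OH:2]`, C9 bears C1, C7, its one hydrogen and a hydroxyl group made of O6 and the former H2, and C7 bears a hydroxyl group on O2 and two hydrogens.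

In this class two molecules meet at the saddle point; level, geometries and harmonic frequencies: B3LYP-D3(BJ)/def2-SVP; ideal gases, 298.15 K, 1 atm each; barriers count from the separated molecules. A free energy of activation holds more than the electronic barrier: the changes in zero-point energy and thermal enthalpy, and the entropy change times minus the temperature. The electronic barrier of this step, 60.0 kcal/mol, becomes 71.2 kcal/mol in free energy: the correction amounts to +11.2 kcal/mol. By itself the entropy term is +11.6 kcal/mol: two molecules that moved freely are one unit at the saddle point, and that motion is now vibration. Over 33 counted steps of the class: a median correction of +10.9 kcal/mol, +9.7 kcal/mol to +11.7 kcal/mol for four in five; this step's correction lies inside that range. With 10.9 kcal/mol added, the electronic barrier met the barrier in free energy within 1.2 kcal/mol in at least four of five counted steps; the same serves for a further step of the class. Tried on this step: 60.0 kcal/mol and 10.9 kcal/mol add up to 70.9 kcal/mol; the calculation gives 71.2 kcal/mol: 0.3 kcal/mol off, inside the margin.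

How often such an estimate holds was counted on some computed cases of the class; for further cases it may hold less often.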